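The ring in which the bonds change has five atoms at the saddle point, and the labels in `C=C[C:1]#[N+:6][O-:7].CO[C:5]#[CH:3]>>C=C[c:1]1[n:6][o:7][cH:3][c:5]1OC` mark them: C1, N6 and O7 on the left-hand molecule, C5 and C3 on its partner.

What do the drawn structures say about these atoms? In the first molecule, a vinyl group stands on C1, C1 carries a triple bond to N6, and N6 bears a formal positive charge next to O7 with its formal negative charge. In the partner, C5 carries a methoxy group, C3 carries a hydrogen, and a triple bond joins the two carbons. Two bonds form, C1-C5 and O7-C3. The product has a five-membered ring, with the vinyl group on C1 and the methoxy group on C5.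

The step drawn here, read from left to right, is a 1,3-dipolar cycloaddition of a nitrile oxide to an alkyne.

How high is the barrier on the way to that ring? The saddle point and the minima on both sides were optimised at B3LYP-D3(BJ)/def2-SVP. The setting, unless another is named: electronic energy, B3LYP-D3(BJ)/def2-SVP, the gas phase, with a barrier measured from the separated molecules. The calculation finds a barrier of 11.3 kcal/mol at B3LYP-D3(BJ)/def2-SVP in the gas phase, in electronic energy, above the separated molecules. For the step as a whole, it has a -84.5 kcal/mol reaction energy at B3LYP-D3(BJ)/def2-SVP in the gas phase, in electronic energy, between the separate, relaxed molecules of the two sides.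

How far do these numbers differ at other levels? Each of the remaining levels is a single point on those geometries, and the basis set comes up for question here. What does B3LYP-D3(BJ)/def2-TZVP give? This step has a barrier of 14.4 kcal/mol at B3LYP-D3(BJ)/def2-TZVP//B3LYP-D3(BJ)/def2-SVP in the gas phase, in electronic energy, above the separated molecules. The two sides of the reaction stand apart by a -78.5 kcal/mol reaction energy at B3LYP-D3(BJ)/def2-TZVP//B3LYP-D3(BJ)/def2-SVP in the gas phase, in electronic energy, between the separate, relaxed molecules of the two sides. Going from B3LYP-D3(BJ)/def2-SVP to B3LYP-D3(BJ)/def2-TZVP//B3LYP-D3(BJ)/def2-SVP, in electronic energy in the gas phase, raises the barrier, counted from the separated molecules, by 3.1 kcal/mol.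

What does the next name, PBE0-D3(BJ)/def2-TZVP, give? Here the step shows a barrier of 14.3 kcal/mol at PBE0-D3(BJ)/def2-TZVP//B3LYP-D3(BJ)/def2-SVP in the gas phase, in electronic energy, above the separated molecules. Its two sides stand apart by a -87.7 kcal/mol reaction energy at PBE0-D3(BJ)/def2-TZVP//B3LYP-D3(BJ)/def2-SVP in the gas phase, in electronic energy, between the separate, relaxed molecules of the two sides. Going from B3LYP-D3(BJ)/def2-SVP to PBE0-D3(BJ)/def2-TZVP//B3LYP-D3(BJ)/def2-SVP, in electronic energy in the gas phase, raises the barrier, counted from the separated molecules, by 3.0 kcal/mol.

And ωB97X-D/def2-SVP? Now the step has a barrier of 15.2 kcal/mol at ωB97X-D/def2-SVP//B3LYP-D3(BJ)/def2-SVP in the gas phase, in electronic energy, above the separated molecules. Between its two sides lies a -90.1 kcal/mol reaction energy at ωB97X-D/def2-SVP//B3LYP-D3(BJ)/def2-SVP in the gas phase, in electronic energy, between the separate, relaxed molecules of the two sides. Going from B3LYP-D3(BJ)/def2-SVP to ωB97X-D/def2-SVP//B3LYP-D3(BJ)/def2-SVP, in electronic energy in the gas phase, raises the barrier, counted from the separated molecules, by 3.9 kcal/mol.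

One level remains. What does it give for this saddle point? The calculation has a barrier of 14.7 kcal/mol at B3LYP/6-31G(d)//B3LYP-D3(BJ)/def2-SVP in the gas phase, in electronic energy, above the separated molecules. For the two sides, there is a -83.0 kcal/mol reaction energy at B3LYP/6-31G(d)//B3LYP-D3(BJ)/def2-SVP in the gas phase, in electronic energy, between the separate, relaxed molecules of the two sides. Going from B3LYP-D3(BJ)/def2-SVP to B3LYP/6-31G(d)//B3LYP-D3(BJ)/def2-SVP, in electronic energy in the gas phase, raises the barrier, counted from the separated molecules, by 3.4 kcal/mol.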